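I take the bonds that have to be made and broken in `CC(=O)[C:8](C)=[N+:7]=[N-:1].CC[C:2](C)=[S:4]>>CC[C@:2]1(C)[N:1]=[N:7][C@:8](C)(C(C)=O)[S:4]1`. C8-S4 forms. N1-C2 forms. C8-N7 drops to a single bond. S4-C2 drops to a single bond. As drawn, from left to right, this step is a 1,3-dipolar cycloaddition of a diazo compound to a thiocarbonyl group. The new ring holds five atoms: C2, N1, N7, C8 and S4. S4 joins C2 to C8, and so does the pair N1 and N7. The carbonyl group on C8 stays as drawn. That settles the connectivity. Now I need a height. What number do I call the barrier? Which kind of energy do I quote? How far apart do the candidates stand once I change the level or the medium? I commit to a reference point before I answer any of this.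

What follows is electronic energy at ωB97M-V/def2-TZVP on geometries from B3LYP-D3(BJ)/def2-SVP in the gas phase, with each barrier counted from the separated molecules, wherever nothing else is named. On that footing, the saddle point carries a 7.2 kcal/mol barrier at ωB97M-V/def2-TZVP//B3LYP-D3(BJ)/def2-SVP in the gas phase, in electronic energy, above the separated molecules.

Now I go through the kinds of energy, one at a time. Zero-point energy comes in here, and I write down an 8.7 kcal/mol barrier at ωB97M-V/def2-TZVP//B3LYP-D3(BJ)/def2-SVP in the gas phase, in electronic energy with zero-point energy, above the separated molecules. The enthalpy of activation is the difference in enthalpy between the saddle point and the separated molecules. Next I note a 7.9 kcal/mol barrier at ωB97M-V/def2-TZVP//B3LYP-D3(BJ)/def2-SVP in the gas phase, in enthalpy, above the separated molecules. Free energy is the next kind on my list, and the calculation has a 23.7 kcal/mol barrier at ωB97M-V/def2-TZVP//B3LYP-D3(BJ)/def2-SVP in the gas phase, in free energy (harmonic, 1 atm), above the separated molecules. Then I turn to the low modes, and I record a 23.3 kcal/mol barrier at ωB97M-V/def2-TZVP//B3LYP-D3(BJ)/def2-SVP in the gas phase, in free energy (low modes after Grimme, 1 atm), above the separated molecules. The standard state remains. I note a 21.8 kcal/mol barrier at ωB97M-V/def2-TZVP//B3LYP-D3(BJ)/def2-SVP in the gas phase, in free energy (harmonic, 1 M), above the separated molecules. Last in this row stands a 21.4 kcal/mol barrier at ωB97M-V/def2-TZVP//B3LYP-D3(BJ)/def2-SVP in the gas phase, in free energy (low modes after Grimme, 1 M), above the separated molecules.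

I go back to the bare electronic energy, hold the geometries fixed and change the level alone. The barrier in electronic energy above the separated molecules in the gas phase, always with the saddle point and the minima on both sides as optimised at B3LYP-D3(BJ)/def2-SVP, comes to 3.8 kcal/mol at B3LYP-D3(BJ)/def2-SVP, 14.6 kcal/mol at B3LYP/6-31G(d), 8.9 kcal/mol at M06-2X/def2-TZVP, 11.2 kcal/mol at ωB97X-D/def2-TZVP and 7.2 kcal/mol at ωB97M-V/def2-TZVP. I write the shifts down one by one. To begin, from B3LYP-D3(BJ)/def2-SVP to B3LYP/6-31G(d)//B3LYP-D3(BJ)/def2-SVP the barrier, counted from the separated molecules, rises by 10.8 kcal/mol; both barriers are in electronic energy in the gas phase. Next, from B3LYP-D3(BJ)/def2-SVP to M06-2X/def2-TZVP//B3LYP-D3(BJ)/def2-SVP the barrier, counted from the separated molecules, rises by 5.1 kcal/mol; both barriers are in electronic energy in the gas phase. Then, from B3LYP-D3(BJ)/def2-SVP to ωB97X-D/def2-TZVP//B3LYP-D3(BJ)/def2-SVP the barrier, counted from the separated molecules, rises by 7.4 kcal/mol; both barriers are in electronic energy in the gas phase.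

One setting remains, the medium. I take the continuum models in turn. To start, the barrier, counted from the separated molecules, rises by 1.8 kcal/mol on the way from the gas phase into a conductor-like polarizable continuum model of acetonitrile, at B3LYP-D3(BJ)/def2-SVP, in electronic energy. Beside it, the barrier, counted from the separated molecules, rises by 1.5 kcal/mol on the way from the gas phase into the SMD (solvation model based on density) continuum model of acetonitrile, at B3LYP-D3(BJ)/def2-SVP, in electronic energy. Then, the barrier, counted from the separated molecules, moves by 0.9 kcal/mol on the way from the gas phase into a conductor-like polarizable continuum model of toluene, at B3LYP-D3(BJ)/def2-SVP, in electronic energy: the two values count as about the same. Beside that, the barrier, counted from the separated molecules, rises by 1.3 kcal/mol on the way from the gas phase into the SMD (solvation model based on density) continuum model of toluene, at B3LYP-D3(BJ)/def2-SVP, in electronic energy.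

Where does the step lead? The step has a reaction energy of -14.2 kcal/mol at B3LYP-D3(BJ)/def2-SVP in the gas phase, in electronic energy, between the minima at the two ends of the path. The path shows a reaction energy of -22.2 kcal/mol at ωB97M-V/def2-TZVP//B3LYP-D3(BJ)/def2-SVP in the gas phase, in electronic energy, between the minima at the two ends of the path.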